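All four paths start from the same two molecules, `C=C/[CH:8]=[N+:6](\C)[CH2-:3]` and `C/[CH:9]=[CH:1]\OC(F)(F)F`. In the dipole, N6 is the middle atom, C8 carries the vinyl group and C3 is a methylene end. On the alkene, C9 carries the methyl group and C1 carries the trifluoromethoxy group. Two bonds form on every path, each joining an end of the dipole to an alkene carbon, and the reacting atoms form a ring of five atoms at the transition state.

Where do the paths part? Path 3 runs as `C=C/[CH:8]=[N+:6](\C)[CH2-:3].C/[CH:9]=[CH:1]\OC(F)(F)F>>C=C[C@@H:8]1[N:6](C)[CH2:3][C@H:9](C)[C@@H:1]1OC(F)(F)F`, where C8-C1 forms and C3-C9 forms. Path 4 makes those two bonds as well and ends at `C=C[C@@H]1[C@@H](OC(F)(F)F)[C@@H](C)CN1C`. Path 2 runs as `C=C/[CH:8]=[N+:6](\C)[CH2-:3].C/[CH:9]=[CH:1]\OC(F)(F)F>>C=C[C@@H:8]1[N:6](C)[CH2:3][C@@H:1](OC(F)(F)F)[C@H:9]1C`, where C8-C9 forms and C3-C1 forms. Path 1 makes that second pair and ends at `C=C[C@@H]1[C@H](C)[C@H](OC(F)(F)F)CN1C`. Each pair of bonds also comes under two names, with the methyl group as the reference: path 3 and path 1 are endo, path 2 and path 4 are exo.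

How far have the new bonds come at each transition state? Bond orders are Wiberg bond orders in the IAO basis, at B3LYP-D3(BJ)/def2-SVP. In the calculation, path 3 shows lengths of 2.44 Å for C8-C1 and 2.34 Å for C3-C9 at the transition state of path 3, and on average the two forming bonds stand at 27% of their change in bond order. The optimised structure on path 2 has lengths of 2.51 Å for C8-C9 and 2.34 Å for C3-C1 at the transition state of path 2, and on average the two forming bonds stand at 24% of their change in bond order. Path 4 comes to lengths of 2.46 Å for C8-C1 and 2.37 Å for C3-C9 at the transition state of path 4, and on average the two forming bonds stand at 24% of their change in bond order. Path 1 comes to lengths of 2.58 Å for C8-C9 and 2.27 Å for C3-C1 at the transition state of path 1, and on average the two forming bonds stand at 26% of their change in bond order.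

What barrier does each path have? For this question, here the level is ωB97M-V/def2-TZVP//B3LYP-D3(BJ)/def2-SVP in the gas phase, energies are told in electronic energy and a barrier is measured from the separated molecules, save where something else is named. The calculation gives path 3 a barrier of 1.1 kcal/mol in electronic energy above the separated molecules at ωB97M-V/def2-TZVP//B3LYP-D3(BJ)/def2-SVP in the gas phase on path 3. Path 2 has a barrier of -0.1 kcal/mol in electronic energy above the separated molecules at ωB97M-V/def2-TZVP//B3LYP-D3(BJ)/def2-SVP in the gas phase on path 2. Path 4 has a barrier of 0.2 kcal/mol in electronic energy above the separated molecules at ωB97M-V/def2-TZVP//B3LYP-D3(BJ)/def2-SVP in the gas phase on path 4. Path 1 has a barrier of 1.3 kcal/mol in electronic energy above the separated molecules at ωB97M-V/def2-TZVP//B3LYP-D3(BJ)/def2-SVP in the gas phase on path 1.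

Which pairs of paths stand apart, and which do not? Across the series the calculation gives a range of 1.4 kcal/mol between the lowest and the highest value of the barrier in electronic energy above the separated molecules at ωB97M-V/def2-TZVP//B3LYP-D3(BJ)/def2-SVP in the gas phase in the series. For the two exo paths, the barrier in electronic energy above the separated molecules at ωB97M-V/def2-TZVP//B3LYP-D3(BJ)/def2-SVP in the gas phase of path 2 and that of path 4 lie 0.3 kcal/mol apart, which counts as about the same. Path 2 and path 4 lie too close to name a winner. Path 1 and path 2 make the same two bonds and go by different names. Going from path 1 to path 2 lowers the barrier in electronic energy above the separated molecules at ωB97M-V/def2-TZVP//B3LYP-D3(BJ)/def2-SVP in the gas phase by 1.4 kcal/mol, from 1.3 kcal/mol to -0.1 kcal/mol. Now set path 3 beside path 2. Going from path 2 to path 3 raises the barrier in electronic energy above the separated molecules at ωB97M-V/def2-TZVP//B3LYP-D3(BJ)/def2-SVP in the gas phase by 1.2 kcal/mol, from -0.1 kcal/mol to 1.1 kcal/mol.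

Where on the way do these transition states stand, and how even are their two new bonds? As for the position, the transition state is early in all four paths. Path 3 comes to a synchronicity of 0.90 at the transition state of path 3, and path 2 comes to a synchronicity of 0.87 at the transition state of path 2. Path 4 comes to a synchronicity of 0.87 at the transition state of path 4, and path 1 comes to a synchronicity of 0.84 at the transition state of path 1.

Each path ends at its own product. The calculation places them in rising order of the reaction energy in electronic energy between the separate, relaxed molecules of the two sides at ωB97M-V/def2-TZVP//B3LYP-D3(BJ)/def2-SVP in the gas phase: path 2, -71.1 kcal/mol, and path 4, -70.8 kcal/mol, about the same; path 1, -69.0 kcal/mol, and path 3, -68.9 kcal/mol, about the same.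

Does the reaction energy go along with the barrier here?

Among the four paths, in every pair that differs in both, the lower barrier in electronic energy above the separated molecules at ωB97M-V/def2-TZVP//B3LYP-D3(BJ)/def2-SVP in the gas phase goes with the lower reaction energy between the separate, relaxed molecules of the two sides.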